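Read off the drawing of `C=[CH:8][CH:6]=O.N[OH:3]>>C=[CH2:8].N[O:3][CH:6]=O`: the aldehyde carbon C6 sits right next to the vinyl carbon C8, and the hydroxyl oxygen O3 carries an amino group. In this step, as in every member of its class, a carbon-hydrogen bond forms, a carbon-oxygen bond forms, a carbon-carbon bond breaks and a hydrogen-oxygen bond breaks; the members are steps that start from two molecules, all from a public data set and recomputed here. Of a structure only the changing bonds, and which of them have an atom in common, decide on membership; 10 non-hydrogen atoms is the largest member's size. The two partners on the left are acrolein and hydroxylamine. In acrolein, C8 carries one hydrogen and a double bond out to a methylene end, and its single bond to C6 is the link between the vinyl group and the aldehyde group. C6 carries its own hydrogen and the carbonyl oxygen. Hydroxylamine is a chain: nitrogen with two hydrogens, then O3, then H3 at the end. H3 is the hydrogen that changes partner: O3-H3 breaks and H3-C8 forms. The link between heavy atoms is swapped as well: C6-C8 breaks and O3-C6 forms. At the saddle point the reacting atoms O3, H3, C8 and C6 form a ring of four atoms. Product side: ethene, with the former H3 on C8 where C6 stood, and the formate ester of hydroxylamine, with C6 on O3 where H3 stood. Counted from the separated molecules: electronic energies, gas phase, geometries from B3LYP-D3(BJ)/def2-SVP throughout. 55.0 kcal/mol at B3LYP-D3(BJ)/def2-SVP, 63.3 kcal/mol at ωB97M-V/def2-TZVP: this step's barrier moves by +8.3 kcal/mol between the two. Its class, 69 steps computed alike, has a median of +8.8 kcal/mol for that change, with eight of ten from +6.8 kcal/mol to +10.3 kcal/mol: this step lies inside that span. The barrier at B3LYP-D3(BJ)/def2-SVP with the class's median added came within 2.0 kcal/mol of the barrier at ωB97M-V/def2-TZVP in eight of ten or more of these steps: allow for as much on a next step of the class. For this step the sum of 55.0 kcal/mol and the median is 63.8 kcal/mol; the barrier at ωB97M-V/def2-TZVP is 63.3 kcal/mol, 0.5 kcal/mol away, within the allowance; without the median the distance is 8.3 kcal/mol. The 69 steps counted include this step.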